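`COC(OC)[C:9]1([Se@@:7](C)=[O:6])CC[CH2:5]1`

The bonds to make and break run among the named atoms H5, C5, O6, Se7 and C9 of this reaction: `COC(OC)[C:9]1([Se@@:7](C)=[O:6])CC[CH2:5]1>>COC(OC)[C:9]1=[CH:5]CC1.C[Se:7][OH:6]`. The step drawn here, read from left to right, is a selenoxide syn elimination. The starting molecule is a cyclobutane, a four-membered carbon ring. One ring carbon, C9, carries two groups: a dimethoxymethyl group, which is a carbon with one hydrogen and two methoxy groups, and the selenium Se7, which bears a methyl group and a doubly bonded oxygen, O6. C5 is the ring neighbour of C9, a methylene carbon that holds H5 and one further hydrogen. One bond has to form, H5-O6, and two have to break, H5-C5 and C9-Se7. H5 passes from C5 to O6, and Se7 leaves C9, taking its methyl group and O6 with it. C5-C9 rises to a double bond, and Se7-O6 drops to a single bond. One product is a cyclobutene with the dimethoxymethyl group on the alkene carbon C9 and one hydrogen on C5. The other product has Se7 bonded to its methyl group and to O6, and O6 carries the former H5. All barriers rest on electronic energies from B3LYP-D3(BJ)/def2-SVP; every barrier is taken from the reactant at its lowest located minimum; a solvent model enters by single points alone, on the geometries optimised in the gas phase. The barrier of this step is 22.5 kcal/mol in a conductor-like polarizable continuum model of acetonitrile, 21.7 kcal/mol in the SMD (solvation model based on density) continuum model of acetonitrile, and the shift is -0.8 kcal/mol. Looking at all 148 counted steps of this class, the median shift of the barrier is -0.4 kcal/mol; eight of ten lie between -0.7 kcal/mol and -0.1 kcal/mol; this step is one of the counted; it lies below that span. If a further step of this class is in question, to get the barrier in the SMD model of acetonitrile, take 0.4 kcal/mol off the one in the conductor-like model of acetonitrile; the margin that goes with the estimate is 0.3 kcal/mol (so far does the span reach from its median); no error of a continuum model is in that margin, only the spread of the shift; the margin of this class is larger than half of its median shift (0.3 kcal/mol against 0.4 kcal/mol): in eight of ten counted steps the barrier shifts the same way, by -0.7 kcal/mol at one end and -0.1 kcal/mol at the other, so the class gives the direction and not the size. On the present step 22.5 kcal/mol less 0.4 kcal/mol comes out at 22.1 kcal/mol; in the SMD model of acetonitrile the calculation finds 21.7 kcal/mol; the two lie 0.4 kcal/mol apart, outside the margin; without the 0.4 kcal/mol of the rule the gap is 0.8 kcal/mol. On the same geometries the more reliable ωB97M-V/def2-TZVP puts this step's gas-phase barrier 9.5 kcal/mol higher than B3LYP-D3(BJ)/def2-SVP does.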